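`C[CH2:3][OH:7].N#Cc1ccc([C:6](C(F)F)=[O:4])cc1`

The question is what happens to the transfer of two hydrogens from ethanol to an aryl difluoromethyl ketone when the ring group on C6 is a 4-cyanophenyl group in one reaction and a 2-chlorophenyl group in the other. Both reactions share ethanol, `C[CH2:3][OH:7]`, the difluoromethyl group on C6, the carbonyl oxygen O4 and the set of bonds that change. The 4-cyanophenyl reaction is drawn as `C[CH2:3][OH:7].N#Cc1ccc([C:6](C(F)F)=[O:4])cc1>>C[CH:3]=[O:7].N#Cc1ccc([C@H:6](C(F)F)[OH:4])cc1`, and the ketone of the 2-chlorophenyl member is `FC(F)[C:6](c1ccccc1Cl)=[O:4]`. In each reaction H3 moves from C3 to C6 and H7 moves from O7 to O4, in the same step: H3-C6 and H7-O4 form, while H3-C3 and O7-H7 break. C3-O7 rises to a double bond, C6-O4 drops to a single bond, ethanol ends as acetaldehyde, and the ketone ends as a secondary alcohol.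

The group that varies sits directly on C6, an atom that gains a bond. The cyano group stands on the ring carbon opposite the point of attachment, and the chlorine stands on a ring carbon next to it. What happens to the barrier? How far has each forming and breaking bond come at the transition state, and where does the step end?

For the energies, the level is ωB97M-V/def2-TZVP//B3LYP-D3(BJ)/def2-SVP in the gas phase, the energies are given in electronic energy and a barrier is counted from the separated molecules, unless something else is named. In the calculation, from the 2-chlorophenyl member to the 4-cyanophenyl member the barrier in electronic energy above the separated molecules at ωB97M-V/def2-TZVP//B3LYP-D3(BJ)/def2-SVP in the gas phase goes up by 2.8 kcal/mol, from 23.5 kcal/mol to 26.3 kcal/mol.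

For the transition states, the charges are IAO charges and the bond orders are of Wiberg's kind, in the IAO basis, at B3LYP-D3(BJ)/def2-SVP. The bond that C6 gains is H3-C6, and the bond that H3 leaves is H3-C3. How do these two stand against each other? H3-C3 and H3-C6 are about equally far along at the transition state of the 4-cyanophenyl member. At the transition state of the 2-chlorophenyl member, H3-C3 and H3-C6 are about equally far along.

Then the second hydrogen: how do H7-O4 and O7-H7 stand? At the transition state of the 4-cyanophenyl member, H7-O4 and O7-H7 are about equally far along. H7-O4 and O7-H7 are about equally far along at the transition state of the 2-chlorophenyl member.

And how do the two hydrogens stand against each other in the 4-cyanophenyl member? At the transition state of the 4-cyanophenyl member, H3-C6 and H7-O4 are about equally far along, and at the transition state of the 4-cyanophenyl member, H3-C6 and O7-H7 are about equally far along.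

Setting the two optimised structures side by side, the two members are about the same in the mean share of their change in bond order that the four forming and breaking bonds have made, the charge on H3, the charge on C3, the charge on O7, the charge on H7, the charge on C6, the charge on O4 and the synchronicity, all at the transition state. As for the place on the path, the transition state is central in both members.

Where does each step end? The reaction energy in electronic energy between the separate, relaxed molecules of the two sides at ωB97M-V/def2-TZVP//B3LYP-D3(BJ)/def2-SVP in the gas phase for the 2-chlorophenyl member, -7.3 kcal/mol, is lower than that for the 4-cyanophenyl member, -4.1 kcal/mol.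

How far does the difference in barrier hang on the method? The calculation that supplied the geometries has it that the barrier in electronic energy above the separated molecules at B3LYP-D3(BJ)/def2-SVP in the gas phase for the 4-cyanophenyl member, 17.3 kcal/mol, is higher than that for the 2-chlorophenyl member, 14.0 kcal/mol.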